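The groups on the reacting atoms can be read straight from the drawn reaction, `[CH2:9]=[O+:5][O-:7].CN(C)C(=O)[CH:2]=[CH2:3]>>CN(C)C(=O)[C@@H:2]1[CH2:9][O:5][O:7][CH2:3]1`. One reactant, `[CH2:9]=[O+:5][O-:7]`, is a chain of three heavy atoms. C9 at one end is a methylene carbon: it carries two hydrogens, and its remaining bonds go to O5, drawn as a double bond. O5 is the central atom, bonded to C9 and to O7, and it bears the formal positive charge. O7 at the other end is a terminal oxygen with the formal negative charge and with O5 as its one neighbour. The other reactant, `CN(C)C(=O)[CH:2]=[CH2:3]`, carries its substituent on one alkene carbon alone. C2 bears one hydrogen and the dimethylamide group, whose carbonyl carbon is bonded directly to C2; that same carbonyl carbon holds the carbonyl oxygen and the nitrogen with its two methyl groups. C3 is the methylene end of the double bond and carries two hydrogens. Among the reacting carbons, then, the dimethylamide group stands on C2, while C9 and C3 are both unsubstituted methylene ends.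

As drawn, from left to right, this step is a 1,3-dipolar cycloaddition of a carbonyl oxide to an alkene.

Two bonds form between the reactants. C9-C2 joins the methylene carbon of the one to the substituted alkene carbon of the other, and O7-C3 joins the terminal oxygen to the methylene end of the alkene. C9-O5 drops to a single bond, and C2-C3 drops to a single bond. O5 keeps both of its neighbours, C9 and O7, and the two formal charges of the reactant are gone from the drawn product. In that product, `CN(C)C(=O)[C@@H:2]1[CH2:9][O:5][O:7][CH2:3]1`, the atoms C2, C9, O5, O7 and C3 make a five-membered ring in which the two oxygens are adjacent. The dimethylamide group stays on C2, which now stands between the methylene carbons C9 and C3; C9 is bonded to O5 and C3 to O7, so each of these carbons links C2 to one ring oxygen. The shape of the transition state between these two ends is endo, with the amide carbonyl group s-trans to the reacting C2-C3 double bond.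

How far a bond has come means the share that it has made of its change in Wiberg bond order between the path's two ends; energies are electronic, at B3LYP-D3(BJ)/def2-SVP, in the gas phase, counted from the complex of the two partners. This step's barrier is 2.2 kcal/mol and its reaction energy -58.5 kcal/mol. The saddle point has C9-C2 at 2.40 Å (bond order 0.22) and O7-C3 at 2.28 Å (bond order 0.25). The 66 steps of its class, computed alike, have a median of 21% for how far the two forming bonds have come at the saddle point, and eight of ten lie between 17% and 27%; here it is 21% on the mean: this step lies inside that span. These steps split at their median reaction energy, -52.5 kcal/mol: the more downhill half has its saddle points at a median of 20%, the other half at 25%: in this class the bonds have come less far at the saddle points of the more downhill steps; this step is of the more downhill half. The 154 classes computed alike, cut in three by their median reaction energies: in the most downhill third (-108.0 kcal/mol to -35.0 kcal/mol) the classes' saddle points lie at a median of 26%, in the middle third at 39%, in the third at the uphill end (-10.0 kcal/mol to +38.3 kcal/mol) at 51%; this step's class, at -52.5 kcal/mol, is of the first third; for related steps textbooks know this direction, the more downhill the earlier the saddle point, as the Hammond postulate. Within 6 points of the median of this step's class: there lie eight of ten or more of its steps, and so much a next step of the class has to allow for; less far the more downhill that next step is.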